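Look at the drawing before any energy: `C/[CH:3]=[CH:7]/[CH:9]=[CH2:8].O=C1C=CC(=O)[CH:1]=[C:6]1Br>>C[C@H:3]1[CH:7]=[CH:9][CH2:8][C@H:1]2C(=O)C=CC(=O)[C@@:6]12Br`. The bromoquinone `O=C1C=CC(=O)[C:6](Br)=[CH:1]1` brings its C1-C6 double bond to the diene `[CH2:8]=[CH:9]/[CH:7]=[CH:3]/C`. C6 carries the bromine and C1 carries a hydrogen. Two bonds form, C8-C1 and C3-C6, so a ring of six atoms closes. C8 is a plain methylene end of the diene. C3, at the other end, carries the group that is varied: a methyl group in the methyl member, and a fluorine atom in the fluoro member, whose diene is `C=C/C=C/F`. The change therefore sits directly on an atom that gains a bond, and that atom's new partner is the bromine-bearing C6.

The forecaster reasoned that the methyl group would act as a mild donor and bring the diene's filled frontier orbital closer to the quinone's empty one. It thought the fluorine would pull electron density through the sigma framework and give some back through its lone pair, for a roughly neutral net effect. The forecaster expected the size of the methyl group beside C6 to take back part of that electronic gain. It also reasoned that repulsion between fluorine's lone pairs and a carbonyl oxygen would be a small penalty for the fluoro member. The forecaster concluded that the methyl member would have the lower barrier, with the electronic effect outweighing the added size.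

The setting, unless another is named: electronic energy, ωB97M-V/def2-TZVP//B3LYP-D3(BJ)/def2-SVP, the gas phase; a barrier is measured from the separated molecules. On the two barriers, the blind forecast that the methyl member would have the lower barrier holds: the barrier in electronic energy above the separated molecules at ωB97M-V/def2-TZVP//B3LYP-D3(BJ)/def2-SVP in the gas phase for the methyl member, 10.7 kcal/mol, is lower than that for the fluoro member, 13.8 kcal/mol. The blind forecast of 2.0 kcal/mol for the gap by which the methyl member would lie below the other, both barriers taken in electronic energy above the separated molecules at ωB97M-V/def2-TZVP//B3LYP-D3(BJ)/def2-SVP in the gas phase, came out 1.1 kcal/mol too small, which counts as a hit. With fluorine on C3, the barrier in electronic energy above the separated molecules at ωB97M-V/def2-TZVP//B3LYP-D3(BJ)/def2-SVP in the gas phase of the fluoro member lies 3.1 kcal/mol above that of the methyl member.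

Now the transition states. The charges are IAO charges and the bond orders are of Wiberg's kind, in the IAO basis, at B3LYP-D3(BJ)/def2-SVP. The varied group stands on C3, so the bond to ask about is C3-C6, and beside it C8-C1 at the unsubstituted end of the diene. C8-C1 is further along than C3-C6 at the transition state of the methyl member, and C8-C1 is further along than C3-C6 at the transition state of the fluoro member. Along the path, the transition state is early in both members. Across the reacting atoms, the two members are about the same in the share of its change in bond order that C8-C1 has made, the share of its change in bond order that C3-C6 has made, the charge on C8, the charge on C1 and the charge on C6, all at the transition state.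

That leaves C3 itself, the atom carrying the group. The charge on C3 at the transition state of the methyl member, -0.05 e, is more negative than that at the transition state of the fluoro member, 0.20 e.

Where the step ends, the reaction energy in electronic energy between the separate, relaxed molecules of the two sides at ωB97M-V/def2-TZVP//B3LYP-D3(BJ)/def2-SVP in the gas phase for the fluoro member, -44.6 kcal/mol, is lower than that for the methyl member, -42.5 kcal/mol. Last, the barriers once more: the barrier in electronic energy above the separated molecules at B3LYP-D3(BJ)/def2-SVP in the gas phase for the fluoro member, 6.8 kcal/mol, is higher than that for the methyl member, 2.5 kcal/mol.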